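`[CH2:3]=[CH:1][CH:4]=[CH2:5].O=C1C=C(Cl)C(=O)[CH:2]=[CH:7]1`

Six carbon atoms, C3, C1, C4, C5, C2 and C7, make up the ring in which the bonds change at the exo saddle point of this step. Four of them come from the diene `[CH2:3]=[CH:1][CH:4]=[CH2:5]`, whose chain runs C3, C1, C4, C5. The other two, C2 and C7, are the unsubstituted alkene carbons of `O=C1C=C(Cl)C(=O)[CH:2]=[CH:7]1`, each next to a carbonyl group; the chlorine atom stands on the other alkene unit of that molecule, which takes no part. The drawn structures fix what must happen. C3-C7 forms and C5-C2 forms, so the two methylene ends of the diene are tied to the two alkene carbons. C3-C1 drops to a single bond, C4-C5 drops to a single bond, and C7-C2 drops to a single bond. C1-C4 rises to a double bond. The product `O=C1C=C(Cl)C(=O)[C@@H:2]2[CH2:5][CH:4]=[CH:1][CH2:3][C@H:7]12` therefore carries a new cyclohexene ring joined to the old ring along C2 and C7, with both of these carbons now stereocentres.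

How high is the saddle point above the two molecules, and how far does the answer depend on the level at which the energy is evaluated? A convention is needed before any energy: barriers are counted from the separated molecules; unless something else is named they are given in electronic energy, in the gas phase, at B3LYP-D3(BJ)/def2-SVP. The saddle point and the minima were optimised at that level, and every other level is a single point on those structures. The geometry's own level yields a barrier of 9.1 kcal/mol in electronic energy above the separated molecules at B3LYP-D3(BJ)/def2-SVP in the gas phase, and the step ends with a reaction energy of -43.6 kcal/mol in electronic energy between the separate, relaxed molecules of the two sides at B3LYP-D3(BJ)/def2-SVP in the gas phase.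

What comes out when the same structures are taken to the other levels? The levels are taken by name, those of one functional in turn. With the dispersion term left out, the calculation finds a barrier of 19.9 kcal/mol in electronic energy above the separated molecules at B3LYP/def2-SVP//B3LYP-D3(BJ)/def2-SVP in the gas phase. Stated as a difference, in electronic energy in the gas phase, the change from B3LYP-D3(BJ)/def2-SVP to B3LYP/def2-SVP//B3LYP-D3(BJ)/def2-SVP raises the barrier, counted from the separated molecules, by 10.8 kcal/mol. Next stands a barrier of 19.1 kcal/mol in electronic energy above the separated molecules at B3LYP/6-31G(d)//B3LYP-D3(BJ)/def2-SVP in the gas phase. Here, in electronic energy in the gas phase, the change from B3LYP-D3(BJ)/def2-SVP to B3LYP/6-31G(d)//B3LYP-D3(BJ)/def2-SVP raises the barrier, counted from the separated molecules, by 10.0 kcal/mol. The triple-zeta level with the dispersion term kept has a barrier of 12.3 kcal/mol in electronic energy above the separated molecules at B3LYP-D3(BJ)/def2-TZVP//B3LYP-D3(BJ)/def2-SVP in the gas phase. Against the geometry's own level, in electronic energy in the gas phase, the change from B3LYP-D3(BJ)/def2-SVP to B3LYP-D3(BJ)/def2-TZVP//B3LYP-D3(BJ)/def2-SVP raises the barrier, counted from the separated molecules, by 3.1 kcal/mol. The reaction energy at this level is a reaction energy of -35.5 kcal/mol in electronic energy between the separate, relaxed molecules of the two sides at B3LYP-D3(BJ)/def2-TZVP//B3LYP-D3(BJ)/def2-SVP in the gas phase.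

Two further levels remain. The computed value at the one is a barrier of 11.3 kcal/mol in electronic energy above the separated molecules at M06-2X/6-31G(d)//B3LYP-D3(BJ)/def2-SVP in the gas phase, and in electronic energy in the gas phase, the change from B3LYP-D3(BJ)/def2-SVP to M06-2X/6-31G(d)//B3LYP-D3(BJ)/def2-SVP raises the barrier, counted from the separated molecules, by 2.2 kcal/mol. The other has a barrier of 14.4 kcal/mol in electronic energy above the separated molecules at M06-2X/def2-TZVP//B3LYP-D3(BJ)/def2-SVP in the gas phase. For this last level, in electronic energy in the gas phase, the change from B3LYP-D3(BJ)/def2-SVP to M06-2X/def2-TZVP//B3LYP-D3(BJ)/def2-SVP raises the barrier, counted from the separated molecules, by 5.3 kcal/mol. Outside that comparison, ωB97M-V/def2-TZVP, which benchmarks usually find more accurate, gives this step a barrier of 15.4 kcal/mol and a reaction energy of -45.2 kcal/mol on the same geometries.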